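Student: How high is the barrier for moving the methyl group in this aminoalkynol, and what does the transition state look like?

A good way into your question is to follow somebody who had to answer it blind. A forecaster was given the two drawn structures, the list of bonds that change, the method and the medium. It was given no energy, no length and no geometry from the calculation. So let us begin with what can be read off the drawing, as it did.

The reactant is `O[C:1]#[C:7][CH:2]([NH2:3])[CH3:8]`. C2 carries the amino nitrogen N3, the methyl carbon C8 and the alkyne carbon C7. C7 is triply bonded to C1, and C1 bears the hydroxyl group. The product is `[H]/[O+]=[C-:1]\[C:7]([CH3:8])=[CH:2]/[NH2:3]`. Here the methyl carbon sits on C7. So C2-C8 breaks and C8-C7 forms. In the drawing, C2-C7 rises to a double bond, C1-C7 drops from a triple to a single bond, the bond from C1 to oxygen becomes double, and C1 is left with only two neighbours, C7 and the oxygen. The methyl group has moved from one carbon to the next one, and the three atoms C2, C7 and C8 form a ring at the transition state.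

Now the reasoning toward the guesses. The forecaster reasoned that the product is a divalent carbon species and that the step should therefore cost a great deal of energy overall. The forecaster argued that a neutral shift of a methyl group onto an alkyne carbon would be costly in itself, since no empty orbital should be waiting for the migrating group at the outset. It reasoned that the amino and hydroxyl groups would help only on the product side. The barrier was therefore expected to lie above that of ordinary pericyclic steps. From the expected energy cost the forecaster inferred that the transition state should come late and should look like the product. The methyl carbon was accordingly expected to stand closer to C7 than to C2, with both partial bonds expected to be stretched in a bridging arrangement.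

We turn to the geometry of the optimised saddle point and take the forming bond to start with. The methyl carbon bridges, with C8-C7 at 1.90 Å at the transition state, against C8-C7 at 1.51 Å at the product end of the path. On this distance, the blind forecast of 1.88 Å for C8-C7 at the transition state came out 0.02 Å too short, which counts as a hit. The breaking bond starts from C2-C8 at 1.54 Å at the reactant end of the path, and the saddle point has C2-C8 at 1.99 Å at the transition state. The forecast of 2.05 Å for C2-C8 came out 0.06 Å too long, which counts as a hit.

Lengths alone do not tell how far each bond has come, and for that we need bond orders. A word on definitions: charges are IAO charges and bond orders are Wiberg bond orders in the IAO basis, at B3LYP-D3(BJ)/def2-SVP. In these terms C8-C7 has covered 43% of the way to its product bond order at the transition state, and C2-C8 has covered 55% of the way to its product bond order. The calculation also finds that on average the two forming and breaking bonds stand at 49% of their change in bond order. As to where the saddle point stands along the path, the blind forecast that the transition state would be late does not hold: the transition state is central.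

The bonds outside the migration deserve a look as well. At the same point the calculation shows a C1-C7 bond order of 2.01 at the transition state and a C2-C7 bond order of 1.18. The bond to nitrogen lies outside the three-membered ring, and it has a C2-N3 bond order of 1.26.

That leaves the height you asked about. The convention comes before any energy: what follows is electronic energy at ωB97M-V/def2-TZVP on geometries from B3LYP-D3(BJ)/def2-SVP in the gas phase wherever nothing else is named, with each barrier counted from the minimum at the reactant end of the path. Between the two ends the computed path has a 2.2 kcal/mol reaction energy in electronic energy between the minima at the two ends of the path at ωB97M-V/def2-TZVP//B3LYP-D3(BJ)/def2-SVP in the gas phase. At this level, the step costs less energy overall than the forecaster expected. For the climb itself, three functionals were applied to the same geometries: the barrier in electronic energy above the minimum at the reactant end of the path in the gas phase, always with the saddle point and the minima on both sides as optimised at B3LYP-D3(BJ)/def2-SVP, comes to 59.9 kcal/mol at B3LYP-D3(BJ)/def2-SVP, 65.3 kcal/mol at M06-2X/def2-TZVP and 63.5 kcal/mol at ωB97M-V/def2-TZVP. Against the value from the functional named at the end of that series, the blind forecast of 62.0 kcal/mol for the barrier in electronic energy above the minimum at the reactant end of the path at ωB97M-V/def2-TZVP//B3LYP-D3(BJ)/def2-SVP in the gas phase came out 1.5 kcal/mol too low, which counts as a hit.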